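Let me take this one slowly. What could the forecaster see? It had the two drawn molecules, the drawn product, the list of bonds that change, and the method. It had no energy, no length and no bond order from any calculation.

I read the structures myself to begin with. Partner A is `C[C:8]1=[CH:2]C[CH:7]=[CH:1]1`, which bears C1, C2, C7 and C8, and partner B is `[CH:4]#[C:3]C#N`, which bears C3 and C4. The whole change is `C[C:8]1=[CH:2]C[CH:7]=[CH:1]1.N#C[C:3]#[CH:4]>>C[C:8]1=[CH:1][C@H:7]2C[C@@H:2]1[CH:4]=[C:3]2C#N`. Partner A is a five-membered ring with two double bonds and a methyl group on C8. Partner B is an alkyne that carries a cyano group on C3 and a hydrogen on C4. Two bonds form, C2-C4 and C7-C3. In the drawing, C2-C8 drops to a single bond. C1-C7 drops to a single bond as well. C8-C1 rises to a double bond. C3-C4 drops from a triple to a double bond. The six reacting atoms close a ring at the transition state. The product is bicyclic, with the cyano group still on C3.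

Now the forecast, kept short. The forecaster reasoned that the ring fixes the two double bonds of partner A in the arrangement needed for the addition. It reasoned that the cyano group pulls the empty orbital of the alkyne down, so that the barrier should be below that of a plain alkyne. It thought an alkyne would react somewhat more slowly than an alkene with the same group. It expected a further cost in free energy for bringing two molecules together. From these steps the forecaster arrived at its expected barrier.

On the geometry, the forecaster mistakenly thought that C3 should be the carbon poor in electrons, though the cyano group makes the far carbon, C4, the electron-poor end of the alkyne. It judged that C7 should be the more nucleophilic end of partner A, which is probably a mistake too, as the methyl group on C8 favours C2. The forecaster expected C7-C3 to be the more advanced and the shorter of the two new bonds. It expected C2-C4 to trail and to be the longer one. The forecaster reasoned that the addition should release energy, so that the transition state should be early.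

That is the forecast. I go on to the calculation, one item at a time.

I start with the geometry of the saddle point. I take the bond at the hydrogen-bearing end of the alkyne. The optimised structure has C2-C4 at 2.04 Å at the transition state. On this distance, the forecast of 2.40 Å for C2-C4 is 0.36 Å longer than the calculated value. Next I take the bond at the cyano-bearing carbon. Here the saddle point shows C7-C3 at 2.58 Å. The forecast of 2.15 Å for C7-C3 is 0.43 Å shorter than the calculated value.

Lengths are one measure. Bond orders are another, and I need a convention for them: by bond order is meant the Wiberg bond order in the IAO basis, by charge the IAO charge, at B3LYP-D3(BJ)/def2-SVP. With that fixed, I find a bond order of 0.43 for C2-C4 at the transition state and a bond order of 0.19 for C7-C3. How far along is each bond? C2-C4 has covered 42% of the way to its product bond order, and C7-C3 has covered 19% of the way to its product bond order. For the pair as a whole, the two forming bonds have made 31% of their change in bond order on average. As to where the saddle point sits on the path, the blind forecast that the transition state would be early holds: the transition state is early.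

I also want to know which way the electrons move. The frontier orbitals give a gap of 4.1 eV from the HOMO of partner A to the LUMO of partner B at B3LYP-D3(BJ)/def2-SVP and a gap of 8.2 eV from the HOMO of partner B to the LUMO of partner A at B3LYP-D3(BJ)/def2-SVP. At the saddle point, partner A has given up 0.22 e of charge at the transition state.

Now the energies. A convention comes ahead of them: unless something else is named, an energy here is a free energy (harmonic, 1 atm) at ωB97M-V/def2-TZVP on geometries from B3LYP-D3(BJ)/def2-SVP in the gas phase, and a barrier is counted from the separated molecules. What does it cost to bend the two molecules? The calculation finds 13.9 kcal/mol of electronic energy to distort partner A into its transition-state shape at B3LYP-D3(BJ)/def2-SVP in the gas phase. For the alkyne it is 10.9 kcal/mol of electronic energy to distort partner B into its transition-state shape at B3LYP-D3(BJ)/def2-SVP in the gas phase. Against these stands an electronic interaction energy of -15.2 kcal/mol between the two distorted partners at the transition state at B3LYP-D3(BJ)/def2-SVP in the gas phase. The reaction as a whole has a -24.4 kcal/mol reaction energy in free energy (harmonic, 1 atm) between the separate, relaxed molecules of the two sides at ωB97M-V/def2-TZVP//B3LYP-D3(BJ)/def2-SVP in the gas phase.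

The barrier is the one item left. The method of the geometries gives a barrier of 21.2 kcal/mol in free energy (harmonic, 1 atm) above the separated molecules at B3LYP-D3(BJ)/def2-SVP in the gas phase. The reference method gives a barrier of 27.4 kcal/mol in free energy (harmonic, 1 atm) above the separated molecules at ωB97M-V/def2-TZVP//B3LYP-D3(BJ)/def2-SVP in the gas phase. For the height of this climb, the blind forecast of 22.0 kcal/mol for the barrier in free energy (harmonic, 1 atm) above the separated molecules at ωB97M-V/def2-TZVP//B3LYP-D3(BJ)/def2-SVP in the gas phase lies 5.4 kcal/mol under the calculated value.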